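Take `C/[CH:8]=[CH:3]/[CH2:9][O:6]/[CH:5]=[CH:1]\C1CCC1>>C[C@H:8]([CH:3]=[CH2:9])[C@@H:1](C1CCC1)[CH:5]=[O:6]`: which bonds have to be made and which broken? C1-C8 forms and O6-C9 breaks, one bond of each kind, and you can find both by comparing the two sides atom by atom. What else has to give? C5-O6 rises to a double bond, and C9-C3 rises to a double bond. C1-C5 drops to a single bond, and C3-C8 drops to a single bond. That makes six bonds changing in the same step.

How are they connected? Read the reactant along its chain: C1 is double-bonded to C5, C5 is bonded to O6, O6 to C9, C9 to C3, and C3 is double-bonded to C8. You are looking at an ether with a vinyl arm and an allyl arm on O6. Five of the six changing bonds lie along that chain, and the sixth, C1-C8, joins its two ends.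

What do the ends carry? C8 bears a methyl group and C1 bears a cyclobutyl ring, and no bond within either group changes. The four-membered ring on C1 stands as drawn on both sides. Across the C3-C8 double bond, the methyl group and C9 stand trans; across the C1-C5 double bond, O6 and the cyclobutyl ring stand cis.

What comes out? O6 keeps C5 and loses C9, which gives an aldehyde at C5. C3 and C9 make up a terminal alkene, with C9 as its methylene end. C1 and C8 are both stereocentres in the product: C1 carries hydrogen, the cyclobutyl ring, C5 and C8, while C8 carries hydrogen, the methyl group, C3 and C1. At the saddle point the six reacting atoms form a ring, and that ring is a chair.

No structure was relaxed in a solvent: each number there rests on single points at the gas-phase geometries and is set against the gas phase; energies are electronic, at B3LYP-D3(BJ)/def2-SVP, the barrier counted from the minimum at the reactant end of the path; 0.5 kcal/mol or less counts as about the same. For this step the calculation finds a barrier of 26.1 kcal/mol in the gas phase. In the conductor-like model acetonitrile lowers the barrier by 1.2 kcal/mol and toluene lowers it by 0.6 kcal/mol. In SMD acetonitrile lowers the barrier by 0.2 kcal/mol and toluene raises it by 0.3 kcal/mol: both count as about the same as in the gas phase. For acetonitrile SMD leaves the barrier 1.0 kcal/mol above the conductor-like model's, the larger of the two gaps between the models. Charges are IAO charges. The labelled atoms are C1, C5, O6, C9, C3 and C8 of the drawn chain, and at them C1-C8 forms, O6-C9 breaks, C5-O6 and C9-C3 rise to double bonds, and C1-C5 and C3-C8 drop to single bonds. Signs aside, the labelled atoms bear 0.22 e more charge at the transition state than at the reactant end of the path. Of every 100 steps computed alike whose labelled atoms bear over 0.10 e more charge, signs aside, at the transition state, acetonitrile in the conductor-like model lowers the barrier in 64, leaves it about the same in 20 and raises it in 16: this step is one of the 64 with the lower barrier; in SMD acetonitrile leaves this step's barrier about the same.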